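In `C[S@+:8]([CH2-:6])[CH2:3]/[CH:1]=[CH:9]/C>>C[S:8][CH2:6][C@H:9](C)[CH:1]=[CH2:3]`, three groups sit on the positively charged sulfur S8: a methyl group, the negatively charged methylene C6 and the allylic methylene C3. The step drawn here, read from left to right, is a [2,3]-sigmatropic rearrangement of an allylic sulfonium or ammonium ylide. With its lone pair and three different groups, S8 is a stereocentre as drawn. C3 carries two hydrogens and is joined to C1, which carries one hydrogen and is doubly bonded to C9. C9 bears one hydrogen and a methyl group, and this methyl group stands trans to C3 across the double bond as drawn. C6 carries two hydrogens, and its only bond to a heavy atom runs to S8. The reacting chain therefore runs C6, S8, C3, C1, C9, with the two carbons C6 and C9 at its ends. The methyl group on S8 and the methyl group on C9 lie outside this chain. C9-C6 forms as a new carbon-carbon bond, and C3-S8 breaks. C9-C1 drops to a single bond, and C1-C3 rises to a double bond. At the saddle point the reacting atoms C6, S8, C3, C1 and C9 form a ring of five atoms. The product `[CH2:3]=[CH:1][C@@H:9](C)[CH2:6][S:8]C` is a neutral open-chain sulfide with neither formal charge left. S8 now bears just the methyl group and C6, and C3 is a terminal methylene. C9 bears a hydrogen, its methyl group, C6 and C1, which makes it a stereocentre as drawn. Electronic energies in the gas phase, barriers from the reactant at its lowest located minimum; both levels on geometries from B3LYP-D3(BJ)/def2-SVP. At B3LYP-D3(BJ)/def2-SVP this step's barrier is 1.2 kcal/mol, at ωB97M-V/def2-TZVP 6.0 kcal/mol: a move by +4.8 kcal/mol. For that change the class's median is +6.3 kcal/mol over 31 steps computed alike; eight of ten lie between +4.0 kcal/mol and +8.8 kcal/mol; this step lies inside that span. Add the class's median to a barrier at B3LYP-D3(BJ)/def2-SVP: in eight of ten or more of these steps the sum lay within 2.5 kcal/mol of the barrier at ωB97M-V/def2-TZVP; on a next step of the class allow for as much. For this step too the sum came within the allowance: 7.5 kcal/mol, 1.5 kcal/mol from its barrier at ωB97M-V/def2-TZVP; without the median added the miss is 4.8 kcal/mol; this step is one of the 31 steps counted.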